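Question: in the step `COC(OC)S(=O)(=O)[N:4]=[S@:6](C)[CH2:2][CH3:7]>>[CH2:7]=[CH2:2].COC(OC)S(=O)(=O)[NH:4][S:6]C`, which bonds change, and between which named atoms?

In the reactant `COC(OC)S(=O)(=O)[N:4]=[S@:6](C)[CH2:2][CH3:7]`, S6 bears a methyl group and an ethyl group and is drawn with a double bond to N4. The ethyl group is bonded to S6 through its methylene carbon C2, and its methyl carbon C7 carries H7. N4 bears a sulfonyl group, whose sulfur is joined to a carbon carrying two methoxy groups and one hydrogen. The step drawn here, read from left to right, is a syn elimination of a sulfilimine over five centres, the nitrogen taking the beta hydrogen, giving an alkene and a sulfenamide.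

The H7-C7 bond breaks and the H7-N4 bond forms, which moves the hydrogen from carbon to nitrogen. The C2-S6 bond breaks as well, which parts the two-carbon unit from sulfur. C7-C2 rises to a double bond in the alkene `[CH2:7]=[CH2:2]`, and N4-S6 drops to a single bond. In the sulfenamide `COC(OC)S(=O)(=O)[NH:4][S:6]C`, N4 now bears the former H7 beside the sulfonyl group, and S6 bears N4 and the methyl group alone.

Both barriers count from the reactant at its lowest located minimum, at B3LYP-D3(BJ)/def2-SVP in the gas phase, with geometries and harmonic frequencies of that level; in this class one molecule passes through the saddle point. A barrier with zero-point energy is the electronic barrier plus the change in the energy that vibrations retain at absolute zero. On this step a correction of -3.8 kcal/mol links the electronic barrier, 23.9 kcal/mol, to the barrier with zero-point energy, 20.1 kcal/mol. The class is counted over 95 steps: their median correction is -3.7 kcal/mol, and four in five of them fall between -3.9 kcal/mol and -3.5 kcal/mol; the step told here lies inside that range. The electronic barrier of a further step, lowered by 3.7 kcal/mol, estimates the barrier with zero-point energy; the margin, 0.2 kcal/mol, was enough for at least four in five counted steps. Here: 20.2 kcal/mol with the median correction, 20.1 kcal/mol by the calculation: 0.1 kcal/mol apart, inside the margin. This step's electronic barrier is better taken from ωB97M-V/def2-TZVP, which on the same geometries gives 36.6 kcal/mol.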